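What could the forecaster see? It had the structures, the bonds that change and the question asked, and it had no computed number. The structures are these: `N(C(c1ccc(cc1)N1C(C)(C(N(C1=S)[c:7]1[cH:9][cH:1]c(C#N)c(C(F)(F)F)c1)=O)C)=O)c1c(N)cccc1.[CH3:5]>>c1cccc(c1N)NC(=O)c1ccc(cc1)N1C(C)(C(N([C:7]2=CC(=C(C#N)[CH:1][C@@H:9]2[CH3:5])C(F)(F)F)C1=S)=O)C`. In kind, the step is an addition of a small carbon radical to a carbon of a six-membered aromatic ring. One bond forms, C9-C5, between the methyl carbon C5 and the ring carbon C9, which bears a hydrogen. C9 is bonded to C1 and to C7. C7 carries a nitrogen of the five-membered ring, and the cyano group stands on the ring carbon bonded to C1. The trifluoromethyl group stands on the neighbouring ring carbon. In the drawn product, C9-C1 and C7-C9 are single bonds and the unpaired electron sits on C1.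

Two things have to be known. How readily does this ring take up a methyl radical, and how close must the two carbons come at the transition state? The forecaster reasoned from plain benzene as its yardstick. It judged the methyl radical to be mildly nucleophilic. The forecaster reasoned that a ring depleted by the cyano and trifluoromethyl groups should react somewhat faster than benzene. It argued that attraction on approach should help too. The heterocycle next to the attacked carbon would add only a small penalty. The forecaster concluded that the barrier should lie somewhat below that of benzene. It pictured an early transition state with a long forming bond.

Before any energy can be weighed, how is it counted? Gas-phase electronic energy is meant, measured from the separated molecules. The source of both geometries and energies is a neural network potential named OrbMol v2.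

How high is the climb, then? The calculation finds a 5.8 kcal/mol barrier. The blind forecast of 6.0 kcal/mol for the barrier came out 0.2 kcal/mol too high. The step as a whole comes with a -18.7 kcal/mol reaction energy, between the separate, relaxed molecules of the two sides. The path was traced from a single initial conformer.

What about the geometry? The two ring bonds at the attacked carbon come next, and the computed structures open with C9-C1 of length 1.38 Å at the reactant end of the path and C7-C9 measuring 1.38 Å at the path's start. Then come C9-C1 measuring 1.41 Å at the saddle point and C7-C9 measuring 1.41 Å in the transition structure. The product side shows C9-C1 measuring 1.49 Å at the path's end and C7-C9 measuring 1.49 Å in the path's last minimum.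

That leaves the question of how close the two carbons come. The new bond appears in the computed structures with C9-C5 of length 1.54 Å at the path's product end and C9-C5 measuring 2.18 Å in the transition state. The forecast of 2.30 Å for C9-C5 lay 0.12 Å too long. The potential approximates ωB97M-V with def2-TZVPD. To agree with DFT on similar steps, the energy of the separated reactants was raised by four tenths of a kcal/mol.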